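In the reactant, `C/[N:2]=[C:5](C)/[CH:3]=[C:1](/C)[O:9][C:7](C)=O`, N2 carries a methyl group and a double bond to C5, and C5 carries a methyl group of its own. C3 bears one hydrogen and stands between C5 and C1. C1 carries another methyl group, a double bond to C3 and the oxygen O9. O9 bears the acetyl group, whose carbonyl carbon is C7, with a methyl group and a doubly bonded oxygen on it. The product is `C[N:2](/[C:5](C)=[CH:3]\[C:1](C)=[O:9])[C:7](C)=O`. The step drawn here, read from left to right, is a 1,5-shift of an acyl group from oxygen to nitrogen. The acetyl carbon C7 passes from O9 to N2: N2-C7 forms and O9-C7 breaks. Along the chain, N2-C5 drops to a single bond, C5-C3 rises to a double bond, C3-C1 drops to a single bond and C1-O9 rises to a double bond. In the product, N2 bears three carbons: its methyl group, C5 and C7. C1 is now a ketone carbon, with O9 doubly bonded to it.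

A solvent model enters by single points alone, on the geometries optimised in the gas phase; as its zero a barrier has the reactant at its lowest located minimum; every barrier here is an electronic energy at B3LYP-D3(BJ)/def2-SVP. This step's barrier is 5.9 kcal/mol in the gas phase and 4.7 kcal/mol in a conductor-like polarizable continuum model of toluene, and the shift is -1.2 kcal/mol. In the class as counted, 155 steps, this change of medium moves the barrier by -0.9 kcal/mol in the median; -1.5 kcal/mol to -0.2 kcal/mol covers eight of ten steps; this step is one of the counted; it lies within that span. Turning to a further step of this class, the barrier in the conductor-like model of toluene is estimated as the one in the gas phase less 0.9 kcal/mol, the margin being 0.7 kcal/mol, the farthest that the span runs from its median; that margin is on the change of medium alone; with 0.7 kcal/mol of margin on 0.9 kcal/mol, eight cases of ten share the sign of the shift, while its size runs from -1.5 kcal/mol to -0.2 kcal/mol. This step's barrier by the rule is 5.9 kcal/mol less 0.9 kcal/mol, which is 5.0 kcal/mol, beside 4.7 kcal/mol computed in the conductor-like model of toluene, and that leaves 0.3 kcal/mol, inside the margin; without the 0.9 kcal/mol of the rule the gap is 1.2 kcal/mol.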